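Start with what sits on the reacting atoms in `COc1ccccc1[N:9]=[N+:5]=[N-:3].C[C:1]#[C:6]Br>>COc1ccccc1-[n:9]1[n:5][n:3][c:1](C)[c:6]1Br`: the azide carries a benzene ring with a methoxy group on N9, and the alkyne carries a methyl group on C1 and a bromine on C6. The step drawn here, read from left to right, is a 1,3-dipolar cycloaddition of an azide to an alkyne.

The azide is `COc1ccccc1[N:9]=[N+:5]=[N-:3]`. Its chain of three nitrogens runs N9, N5, N3. N9 is the nitrogen joined to the benzene ring, N5 is the middle nitrogen with the formal plus charge, and N3 is the free end with the formal minus charge. The methoxy group stands on the ring carbon next to the carbon that holds N9. The alkyne is `C[C:1]#[C:6]Br`, a small molecule built around the triple bond C6-C1, with no hydrogen on either of those two carbons.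

The two ends of the azide differ, the two ends of the alkyne differ, and the drawing pairs them one way. Two bonds form: N9-C6 and N3-C1. N9-N5 and N5-N3, drawn as double bonds in the azide, lose bond order, and so does the triple bond C6-C1. No atom leaves, and the two molecules end up as one.

The product is `COc1ccccc1-[n:9]1[n:5][n:3][c:1](C)[c:6]1Br`. What is new in it is a five-membered ring of three nitrogens and two carbons, a triazole. In that ring N9 bears the methoxy-substituted benzene ring, C1 bears the methyl group, and C6 bears the bromine.

Electronic energies in the gas phase, barriers from the separated molecules; both levels on geometries from B3LYP-D3(BJ)/def2-SVP. This step's barrier reads 14.7 kcal/mol at B3LYP-D3(BJ)/def2-SVP and 19.6 kcal/mol at ωB97M-V/def2-TZVP, a move by +4.9 kcal/mol. Among the 125 steps of its class computed alike the median move is +5.8 kcal/mol; between +5.1 kcal/mol and +6.7 kcal/mol lie eight of ten: this step lies under the lower end of that span. The barrier at B3LYP-D3(BJ)/def2-SVP with the class's median added came within 0.9 kcal/mol of the barrier at ωB97M-V/def2-TZVP in eight of ten or more of these steps: allow for as much on a next step of the class. Held against this step: the sum, 20.5 kcal/mol, lies 0.9 kcal/mol from the barrier at ωB97M-V/def2-TZVP, 19.6 kcal/mol: inside the allowance.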